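Read as drawn, the reactant `N[C:8](N[N:1](N)[CH:5]=O)=[O:6]` is a short chain. N1 carries three things: an amino group, the formyl carbon C5, and a bridging nitrogen with one hydrogen that leads on to C8. C8 is a carbonyl carbon with its own amino group and the oxygen O6. In the product `N[C:8]1([O:6][CH:5]=O)N[N:1]1N` the formyl group sits on O6, and N1, the bridging nitrogen and C8 make up a three-membered ring. Two bonds form, N1-C8 and C5-O6. One bond, N1-C5, breaks. C8-O6 drops to a single bond. The four reacting atoms N1, C5, O6 and C8 make up the ring of the transition state.

What would one expect from these structures alone? The forecaster reasoned that O6 would attack the formyl carbon while the amide bond at N1 loosened. It reasoned that N1 would have a free lone pair only once the formyl group had left, and that ring closure onto C8 should therefore come afterwards. The forecaster thus expected a single transition state on a path with two distinguishable stages, with N1-C5 changing before N1-C8. The forecaster judged the product to be much the poorer in energy, so the transition state should lie late. The barrier was expected to be large, since the forecaster thought that the cost of the amide cleavage and of the small ring would add to one another.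

The path can now be followed from the reactant end. Two conventions apply throughout: unless something else is named, an energy here is an electronic energy at B3LYP-D3(BJ)/def2-SVP in the gas phase, and a barrier is counted from the minimum at the reactant end of the path; and bond orders are Wiberg bond orders in the IAO basis.

At a point in the opening quarter of the stretch, the thing to look at is where each of the three bonds between the reacting atoms stands: at 25% of the stretch of the path in which the bonds change the electronic energy at B3LYP-D3(BJ)/def2-SVP in the gas phase is 65.3 kcal/mol above the minimum at the reactant end of the path, with N1-C8 at 1.74 Å (bond order 0.34), C5-O6 at 1.97 Å (0.25), N1-C5 at 1.56 Å (0.79).

Where is the top of the path? In the calculation, the transition state lies at 38% of the stretch of the path in which the bonds change. The climb to that point amounts to a barrier in electronic energy above the minimum at the reactant end of the path at B3LYP-D3(BJ)/def2-SVP in the gas phase that comes to 73.1 kcal/mol. A single-point refinement on the same geometries yields a barrier in electronic energy above the minimum at the reactant end of the path at ωB97M-V/def2-TZVP//B3LYP-D3(BJ)/def2-SVP in the gas phase that comes to 67.5 kcal/mol. On the height, the blind forecast of 55.0 kcal/mol for the barrier in electronic energy above the minimum at the reactant end of the path at B3LYP-D3(BJ)/def2-SVP in the gas phase was 18.1 kcal/mol too low.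

As to the character of the saddle point, the blind forecast that the transition state would be late does not hold: judged by how far the bond changes have come, the transition state is central. Of the two new bonds there, at the transition state, C5-O6 is less advanced than N1-C8.

How do the three bonds stand relative to one another along the path? The midpoints can be set side by side: N1-C8 is half changed at 30% of the stretch of the path in which the bonds change, N1-C5 is half changed at 37% of that stretch, and C5-O6 is half changed at 39% of that stretch. The blind forecast that N1-C5 would change before N1-C8 along the path is one that the numbers lean against: they put N1-C8 ahead, though not by enough on every measure for a firm call. Regarding the number of stages, the forecast that the path would run in two stages does not hold: along the path the bonds change in one stage.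

Beyond the saddle point, what remains to inspect is the separation of the formyl carbon from N1 and the state of the ring and of the new bond to oxygen. On the product side, at 75% of the stretch of the path in which the bonds change the electronic energy at B3LYP-D3(BJ)/def2-SVP in the gas phase is 56.3 kcal/mol above the minimum at the reactant end of the path, with N1-C8 at 1.44 Å (bond order 0.90), C5-O6 at 1.41 Å (0.91), N1-C5 at 2.30 Å (0.08).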